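`CCC[C:6](=[C:5]=[O:4])[C:8](C)=[O:2].[CH:3]#[CH:1]>>CCC[c:6]1[c:5](=[O:4])[cH:1][cH:3][o:2][c:8]1C`

`C[C:8](=[O:2])[C:6](C(F)(F)F)=[C:5]=[O:4].[CH:3]#[CH:1]>>C[c:8]1[o:2][cH:3][cH:1][c:5](=[O:4])[c:6]1C(F)(F)F`

Read from left to right, both reactions drawn here are of one class: each is a [4+2] cycloaddition of an alpha-oxoketene with an alkyne to a 4H-pyran-4-one.

Same in the propyl member and the trifluoromethyl member: the partner is the unsubstituted alkyne, with C3 and C1 joined by a triple bond, and the other molecule has an acetyl group and a ketene unit sharing one carbon, C6. In the acetyl group, C8 carries a methyl group and a double bond to O2. In the ketene unit, C6 is double-bonded to C5, and C5 is double-bonded to O4. This gives the four-atom chain O2, C8, C6, C5, with O2 and C5 at its ends.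

Two bonds form, O2-C3 and C5-C1, and the drawing shows no bond breaking outright. C8-C6 rises to a double bond. O2-C8 drops to a single bond, and so does C6-C5. C3-C1 goes from triple to double.

The one group that changes is the one on C6: propyl in the propyl member, trifluoromethyl in the trifluoromethyl member. C6 forms no new bond itself, but it is directly next to C5, one end of the new C5-C1 bond.

Each product is a six-membered ring holding one oxygen atom. O4 stays outside the ring as the carbonyl oxygen on C5, and the methyl group stays on C8.

At 1.0 kcal/mol or less a gap counts as too close to call; the barriers are given in electronic energy, in the gas phase; both levels use one set of geometries, optimised at B3LYP-D3(BJ)/def2-SVP; either member's barrier starts from the separated molecules.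

At M06-2X/def2-TZVP the calculation gives 26.2 kcal/mol for the propyl member and 23.0 kcal/mol for the trifluoromethyl member; the gap is 3.2 kcal/mol, and the lower barrier is the trifluoromethyl member's.

The barriers at ωB97M-V/def2-TZVP are 25.0 kcal/mol for the propyl member and 22.4 kcal/mol for the trifluoromethyl member: the two lie 2.6 kcal/mol apart, and the trifluoromethyl member has the lower barrier.

With the change of level the propyl member's barrier moves by -1.2 kcal/mol and the trifluoromethyl member's by -0.6 kcal/mol; with its sign, as the trifluoromethyl member's barrier less the propyl member's, the gap reads -3.2 kcal/mol and then -2.6 kcal/mol: a move of 0.6 kcal/mol.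

For the 333 pairs counted in this class, which 229 reactions make up, by size, the median move is 0.9 kcal/mol for a barrier and 0.3 kcal/mol for a gap, and eight gaps of ten move by 0.5 kcal/mol or less; where the gap is called at M06-2X/def2-TZVP, in 231 pairs, the order holds at ωB97M-V/def2-TZVP in 212, turns in none and is too close to call in 19; this pair is one of those counted.

As for a further pair of this class, the gap at ωB97M-V/def2-TZVP is estimated as the gap at M06-2X/def2-TZVP, plus or minus 0.5 kcal/mol in eight cases of ten; a single barrier is another matter: its median move, 0.9 kcal/mol, is at least twice the gap's, 0.3 kcal/mol; the 0.5 kcal/mol comes from the spread of the gaps' moves and says nothing of the error of either level.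

With 0.6 kcal/mol, the move of this pair's gap lies beyond the allowance of 0.5 kcal/mol; the trifluoromethyl member has the lower barrier at M06-2X/def2-TZVP and at ωB97M-V/def2-TZVP alike: the order holds.

How often such an estimate holds was counted on some computed cases of the class; for further cases it may hold less often.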